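Start with the ether in `[CH2:5]=[CH:2][CH2:12][O:3][c:10]1[cH:1][cH:7][cH:4]c[c:11]1CC`. O3 ties the allyl chain, through its methylene carbon C12, to the ring carbon C10. C10 has two ring neighbours: C1, which carries a hydrogen, and C11, which carries the ethyl group. C10 therefore stands between the substituted carbon and C1. The whole reaction of this member is `CC[c:11]1c[cH:4][cH:7][cH:1][c:10]1[O:3][CH2:12][CH:2]=[CH2:5]>>CC[C:11]1=C[CH:4]=[CH:7][C@H:1]([CH2:5][CH:2]=[CH2:12])[C:10]1=[O:3]`.

What must happen can be read from those structures. C1-C5 forms and O3-C12 breaks, and the atoms C1, C10, O3, C12, C2 and C5 make up a six-membered ring at the transition state. C10-O3 rises to a double bond, C12-C2 rises to a double bond, and C2-C5 drops to a single bond. The allyl chain ends up bound to C1 through C5, and the product `[CH2:12]=[CH:2][CH2:5][C@H:1]1[CH:7]=[CH:4]C=[C:11](CC)[C:10]1=[O:3]` has a carbonyl at C10. All six members share this frame.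

What differs is one group beside C10. `[CH2:5]=[CH:2][CH2:12][O:3][c:10]1[cH:1][cH:7][cH:4]c[c:11]1C(F)(F)F` has a trifluoromethyl group on C11 and `[CH2:5]=[CH:2][CH2:12][O:3][c:10]1[cH:1][cH:7][cH:4]c[c:11]1Br` has a bromo group there. In `C=CCOc1ccccc1OC` and `C=CCOc1ccccc1F` the methoxy and fluoro groups stand on a ring carbon that carries no label. In `[CH2:5]=[CH:2][CH2:12][O:3][c:10]1[cH:1][cH:7][cH:4][cH:11]c1C#N` the cyano group also stands on an unlabelled carbon, and C11 is the next carbon round, with a hydrogen on it. The atom that ties the group to the ring gives three sets: carbon for ethyl, trifluoromethyl and cyano; oxygen for methoxy; halogen for fluoro and bromo.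

Three things have to be known, and none of them can be read from a drawing. How high is each barrier? Do the three sets stay apart in energy? What else changes from member to member?

Any comparison needs a common footing: energies are given in electronic energy at ωB97M-V/def2-TZVP//B3LYP-D3(BJ)/def2-SVP in the gas phase, unless something else is named, and a barrier is counted from the reactant at its lowest located minimum.

Do two groups bound through carbon land together? Take ethyl and trifluoromethyl: The barrier in electronic energy above the reactant at its lowest located minimum at ωB97M-V/def2-TZVP//B3LYP-D3(BJ)/def2-SVP in the gas phase for the ethyl member, 39.5 kcal/mol, and that for the trifluoromethyl member, 39.2 kcal/mol, are about the same. The cyano group also binds through carbon, and it can stand beside the one group bound through oxygen: the barrier in electronic energy above the reactant at its lowest located minimum at ωB97M-V/def2-TZVP//B3LYP-D3(BJ)/def2-SVP in the gas phase for the cyano member, 40.0 kcal/mol, is higher than that for the methoxy member, 38.0 kcal/mol. The two halogens remain: the barrier in electronic energy above the reactant at its lowest located minimum at ωB97M-V/def2-TZVP//B3LYP-D3(BJ)/def2-SVP in the gas phase for the fluoro member, 38.9 kcal/mol, and that for the bromo member, 38.9 kcal/mol, are about the same. How wide is the whole spread? The calculation gives a range of 2.0 kcal/mol between the lowest and the highest value of the barrier in electronic energy above the reactant at its lowest located minimum at ωB97M-V/def2-TZVP//B3LYP-D3(BJ)/def2-SVP in the gas phase in the series.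

A careful reader asks next for a second quantity, and the plainest one compares the two sides of the reaction. How does the reaction energy run across the members? In rising order of the reaction energy in electronic energy between the separate, relaxed molecules of the two sides at ωB97M-V/def2-TZVP//B3LYP-D3(BJ)/def2-SVP in the gas phase: the methoxy member, 7.7 kcal/mol, and the ethyl member, 7.9 kcal/mol, about the same; the fluoro member, 9.4 kcal/mol, and the bromo member, 9.7 kcal/mol, and the trifluoromethyl member, 10.2 kcal/mol, about the same; the cyano member, 11.5 kcal/mol.

That leaves the transition state itself, described here by its two reacting distances and by the charge on one atom. The terms need fixing beforehand: bond orders are Wiberg bond orders in the IAO basis and charges are IAO charges, at B3LYP-D3(BJ)/def2-SVP. Where on the path does the saddle point lie in each member? The transition state is central in all six members.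

Which of the two bonds has come further? One member from each kind of group can answer. O3-C12 is further along than C1-C5 at the transition state of the ethyl member, with lengths of 2.22 Å for C1-C5 and 2.13 Å for O3-C12 at the transition state of the ethyl member. At the transition state of the methoxy member, C1-C5 is less advanced than O3-C12, and the optimised structure has lengths of 2.23 Å for C1-C5 and 2.14 Å for O3-C12 at the transition state of the methoxy member. At the transition state of the fluoro member, O3-C12 is further along than C1-C5, with lengths of 2.21 Å for C1-C5 and 2.15 Å for O3-C12 at the transition state of the fluoro member.

What of the breaking bond in the other three? The computed values are O3-C12 measuring 2.17 Å at the transition state of the cyano member, O3-C12 measuring 2.16 Å at the transition state of the trifluoromethyl member and O3-C12 measuring 2.16 Å at the transition state of the bromo member.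

And the charge on O3, the atom that is parting from C12? The calculation puts a charge of -0.46 e on O3 at the transition state of the ethyl member, a charge of -0.43 e on O3 at the transition state of the methoxy member and a charge of -0.44 e on O3 at the transition state of the cyano member.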